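The trimethylsilyl member: `[cH:6]1[cH:5][n:2][n:4][cH:10][n:9]1.C[Si](C)(C)/[CH:11]=[CH:8]/C>>C[Si](C)(C)[C@H:11]1[C@H:5]2[CH:6]=[N:9][C@H:10]([N:4]=[N:2]2)[C@@H:8]1C`

The formyl member: `[cH:6]1[cH:5][n:2][n:4][cH:10][n:9]1.C/[CH:8]=[CH:11]/C=O>>C[C@H:8]1[C@H:10]2[N:4]=[N:2][C@H:5]([CH:6]=[N:9]2)[C@@H:11]1C=O`

The two reactions shown share their class: either one, taken from left to right as drawn, is a Diels-Alder reaction of an azine with an alkene or allene.

One group is exchanged between the two drawings: the trimethylsilyl group on C11 of the trimethylsilyl member is a formyl group on C11 of the formyl member. Two molecules stand on the left-hand side of each reaction: a triazine, which is a six-membered ring of three carbons and three nitrogens, and an alkene. The alkene has the double bond C11-C8, and its C8 carries a methyl group. One molecule stands on the right-hand side, a bicycle in which the bridgeheads C5 and C10 are linked by the two-atom bridges C6-N9, N2-N4 and C11-C8. Two new bonds form, C5-C11 and C10-C8. No connection between atoms breaks. C11-C8 drops to a single bond. C5-N2, N4-C10, C6-C5 and C10-N9 each drop to a single bond. N2-N4 rises to a double bond, and C6-N9 rises to a double bond. The exchanged group sits directly on C11, an atom whose bonds change. On the left-hand side C11 is one end of the alkene double bond; on the right-hand side it is the bridge carbon bonded to C5 and C8.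

For both members the reaction energy is taken between the separate, relaxed molecules of the two sides, right-hand side less left-hand side; the structures of reactants and products were optimised once, at B3LYP-D3(BJ)/def2-SVP, and their harmonic frequencies come from that level too; two reaction energies within 1.0 kcal/mol of each other are too close to call; otherwise the more negative one is named as the lower; the four reaction energies are computed at B3LYP-D3(BJ)/def2-SVP for the gas phase; each free energy is that of ideal gases at 1 atm and 298.15 K; a product that is one molecule has less free motion than the two reactants had, and only the free energy counts that loss of entropy. The reaction energies in electronic energy are -15.8 kcal/mol (the trimethylsilyl member) and -10.2 kcal/mol (the formyl member); the two differ by 5.6 kcal/mol, with the trimethylsilyl member the lower. In free energy the trimethylsilyl member shows a reaction energy of 3.1 kcal/mol, the formyl member one of 7.7 kcal/mol, so that the trimethylsilyl member lies 4.6 kcal/mol lower. The difference, the formyl member's reaction energy less the trimethylsilyl member's, is itself a reaction energy: that of a formal exchange, the formyl member's reaction run forwards and the trimethylsilyl member's run backwards. As the kind of energy changes, the trimethylsilyl member's reaction energy shifts by +18.9 kcal/mol, the formyl member's by +17.9 kcal/mol; the difference reads +5.6 kcal/mol in electronic energy and +4.6 kcal/mol in free energy and so changes by 1.0 kcal/mol. Within the class (319 counted pairs from 277 reactions), this change of the kind of energy shifts a reaction energy by 18.9 kcal/mol and the difference within a pair by 0.6 kcal/mol, median sizes; in eight pairs out of ten the difference changes by at most 1.1 kcal/mol; 233 pairs can be ranked in electronic energy, and in free energy the ranking is unchanged in 213, reversed in none and lost, as too close, in 20; this pair was itself counted for the class. For a pair of the class that was not counted, the difference in free energy can be put equal to the one in electronic energy, a rule that is off by 1.1 kcal/mol or less eight times out of ten; in 213 of the 233 ranked pairs the lower member stays the same; one reaction energy alone shifts by 18.9 kcal/mol in the median, at least double the 0.6 kcal/mol of a difference; what is measured is the change of the kind of energy, not the error of the harmonic treatment. This pair: a change of 1.0 kcal/mol in the difference, within the 1.1 kcal/mol that covers eight pairs in ten; the trimethylsilyl member stays the lower member, in electronic energy and in free energy.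

How often such an estimate holds was counted on some computed cases of the class; for further cases it may hold less often.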